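Right, I take the drawing as it stands: `CC[C:6]([C:9](C)=[CH2:5])=[N+:7]=[N-:2]>>CC[C:6]1=[C:9](C)[CH2:5][N:2]=[N:7]1`. I read the left side atom by atom. It is an open chain with no ring. C6 carries an ethyl group. It is also bonded to N7 and to C9. N7 bears the formal plus charge. N2, the terminal nitrogen, bears the formal minus charge. C9 carries a methyl group and is double-bonded to C5. C5 is a methylene end with two hydrogens on it.

Now the right side. C5 is bonded to C9 and to N2. The ring on the right has five atoms. The ethyl group is still on C6 and the methyl group is still on C9. C6 and C9 share a ring double bond, and N2 and N7 share the other ring double bond. C5 is the one ring atom with hydrogens on it. The right side carries no formal charges.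

As drawn, from left to right, this step is a 1,5-electrocyclisation of a vinyldiazo compound to a 3H-pyrazole.

Now I list the changes, one bond at a time. C5-N2 is the one bond that forms. As drawn, nothing breaks. C9-C6 rises to a double bond. C5-C9 drops to a single bond. C6-N7 drops to a single bond. N7 stays bonded to N2 on both sides. I commit to that reading and move on to the path.

Bond orders are Wiberg bond orders in the IAO basis. The level is B3LYP-D3(BJ)/def2-SVP in the gas phase, the energies are given in electronic energy and a barrier is counted from the minimum at the reactant end of the path, unless something else is named. From here on I watch C5 and N2. At 24% of the stretch of the path in which the bonds change, the electronic energy at B3LYP-D3(BJ)/def2-SVP in the gas phase is 20.4 kcal/mol above the minimum at the reactant end of the path, with C5-N2 at 2.38 Å (bond order 0.25).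

Where does the transition state lie? The transition state lies at 40% of the stretch of the path in which the bonds change.

What barrier comes with it? The calculation finds a barrier that comes to 23.2 kcal/mol above the minimum at the reactant end of the path, in electronic energy at B3LYP-D3(BJ)/def2-SVP in the gas phase. Beside it stands a barrier that comes to 23.8 kcal/mol above the minimum at the reactant end of the path, in electronic energy at ωB97M-V/def2-TZVP//B3LYP-D3(BJ)/def2-SVP in the gas phase.

How far has the forming bond come at the transition state? At the transition state the forming bond stands at 38% of its change in bond order; under 40% counts as early and over 60% as late, so it is early; the per cent of the stretch measures something else, the place on the way. Along the path the bonds change in one stage.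

I go on past the transition state and look at C5 and N2 again. At 49% of the stretch of the path in which the bonds change, the electronic energy at B3LYP-D3(BJ)/def2-SVP in the gas phase is 22.1 kcal/mol above the minimum at the reactant end of the path, with C5-N2 at 2.13 Å (bond order 0.56). The path goes on beyond the point at 49% of that stretch: the energy there is still 33.7 kcal/mol above the minimum at the product end of the path. Across the step the calculation has a reaction energy that comes to -11.6 kcal/mol between the minima at the two ends of the path, in electronic energy at B3LYP-D3(BJ)/def2-SVP in the gas phase.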